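Notes to self on the allyl vinyl ether `C=COC/C=C/Cc1ccccc1`, written with labels as `c1ccc(C/[CH:8]=[CH:5]/[CH2:3][O:7][CH:1]=[CH2:2])cc1`. Start with what sits where. O7 is the ether oxygen, bonded to the vinyl carbon C1 on one side and to the methylene C3 on the other. C1 carries a double bond to the terminal methylene C2. C3 is attached to C5, and C5 is double-bonded to C8 with the trans arrangement as drawn. C8 bears the benzyl group, meaning a methylene and then the phenyl ring. The phenyl ring itself is not among the reacting atoms.

The product is `c1ccc(C[C@H:8]([CH2:2][CH:1]=[O:7])[CH:5]=[CH2:3])cc1`. Reading the two drawings against each other: C2-C8 forms and O7-C3 breaks. C1-O7 rises to a double bond, which gives the aldehyde. C3-C5 rises to a double bond, which gives the terminal vinyl group. C2-C1 drops to a single bond, and C5-C8 drops to a single bond. C8 becomes a stereocentre holding the benzyl group, the new vinyl group and the chain to the aldehyde. At the saddle point the reacting atoms form a ring of six atoms, in a chair shape.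

The saddle point and the minima on both sides were optimised at B3LYP-D3(BJ)/def2-SVP in the gas phase; every other level is a single point on those structures. What is open: how high is the barrier, and by how much does the number differ once another level is put on the same structures?

Convention for these notes: unless something else is named, an energy here is an electronic energy at B3LYP-D3(BJ)/def2-SVP in the gas phase, and a barrier is counted from the reactant at its lowest located minimum.

Shifts come before the barriers, with the levels ordered by name. The plain variant with the Pople basis: set against B3LYP-D3(BJ)/def2-SVP, B3LYP/6-31G(d)//B3LYP-D3(BJ)/def2-SVP raises the barrier, counted from the reactant at its lowest located minimum, by 3.3 kcal/mol, both in electronic energy in the gas phase. Same basis, dispersion term included: set against B3LYP-D3(BJ)/def2-SVP, B3LYP-D3(BJ)/6-31G(d)//B3LYP-D3(BJ)/def2-SVP lowers the barrier, counted from the reactant at its lowest located minimum, by 1.7 kcal/mol, both in electronic energy in the gas phase. Next the triple-zeta basis: set against B3LYP-D3(BJ)/def2-SVP, B3LYP-D3(BJ)/def2-TZVP//B3LYP-D3(BJ)/def2-SVP lowers the barrier, counted from the reactant at its lowest located minimum, by 1.2 kcal/mol, both in electronic energy in the gas phase. Changing the name in front while keeping the basis of the geometry: set against B3LYP-D3(BJ)/def2-SVP, PBE0-D3(BJ)/def2-SVP//B3LYP-D3(BJ)/def2-SVP raises the barrier, counted from the reactant at its lowest located minimum, by 2.9 kcal/mol, both in electronic energy in the gas phase. And the remaining level: set against B3LYP-D3(BJ)/def2-SVP, ωB97X-D/6-311+G(d,p)//B3LYP-D3(BJ)/def2-SVP raises the barrier, counted from the reactant at its lowest located minimum, by 4.6 kcal/mol, both in electronic energy in the gas phase.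

Now the heights themselves, for copying into any later comparison. For this saddle point, the barrier in electronic energy above the reactant at its lowest located minimum in the gas phase, always with the saddle point and the minima on both sides as optimised at B3LYP-D3(BJ)/def2-SVP, comes to 27.8 kcal/mol at B3LYP-D3(BJ)/def2-SVP, 31.1 kcal/mol at B3LYP/6-31G(d), 26.1 kcal/mol at B3LYP-D3(BJ)/6-31G(d), 26.6 kcal/mol at B3LYP-D3(BJ)/def2-TZVP, 30.7 kcal/mol at PBE0-D3(BJ)/def2-SVP and 32.4 kcal/mol at ωB97X-D/6-311+G(d,p).

Reaction energies get their own paragraph, in the same order of levels. At the geometry's own level the calculation finds a reaction energy of -16.3 kcal/mol in electronic energy between the separate, relaxed molecules of the two sides at B3LYP-D3(BJ)/def2-SVP in the gas phase. Next in the order comes a reaction energy of -13.0 kcal/mol in electronic energy between the separate, relaxed molecules of the two sides at B3LYP/6-31G(d)//B3LYP-D3(BJ)/def2-SVP in the gas phase. With the dispersion term there is a reaction energy of -17.2 kcal/mol in electronic energy between the separate, relaxed molecules of the two sides at B3LYP-D3(BJ)/6-31G(d)//B3LYP-D3(BJ)/def2-SVP in the gas phase. The triple-zeta single points yield a reaction energy of -14.9 kcal/mol in electronic energy between the separate, relaxed molecules of the two sides at B3LYP-D3(BJ)/def2-TZVP//B3LYP-D3(BJ)/def2-SVP in the gas phase. Then I have a reaction energy of -16.9 kcal/mol in electronic energy between the separate, relaxed molecules of the two sides at PBE0-D3(BJ)/def2-SVP//B3LYP-D3(BJ)/def2-SVP in the gas phase. The closing entry is a reaction energy of -18.1 kcal/mol in electronic energy between the separate, relaxed molecules of the two sides at ωB97X-D/6-311+G(d,p)//B3LYP-D3(BJ)/def2-SVP in the gas phase.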